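Two bonds change as drawn in `CC(C)O[C:3](=[CH2:2])[CH2:6][N+:5](C)(C)[O-:8]>>CC(C)O[C:3]([CH2:2][O:8][N:5](C)C)=[CH2:6]`: C2-O8 has to form and C6-N5 has to break. The step drawn here, read from left to right, is a [2,3]-Meisenheimer rearrangement of an allylic amine oxide.

Let us read the left side slowly. N5 carries two methyl groups and the formal positive charge. O8 is bonded to N5 and carries the formal negative charge. C6 is the methylene that ties N5 to C3, and C3 also bears the isopropoxy oxygen and is double-bonded to the methylene end C2. Now the right side. The oxygen keeps its bond to nitrogen, the nitrogen is neutral, and the oxygen is now bonded to C2 as well. C2-C3 drops to a single bond and C3-C6 rises to a double bond. C3 keeps the isopropoxy oxygen on both sides.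

Both minima and the saddle point between them are optimised at B3LYP-D3(BJ)/def2-SVP, and that one set of structures is carried to the other levels as single points. How high is the saddle point at the level of the geometry? What becomes of that number at each of the other levels? And where does the product lie against the reactant at each of them?

For our bookkeeping, energies are given in electronic energy at B3LYP-D3(BJ)/def2-SVP in the gas phase and a barrier is counted from the reactant at its lowest located minimum, unless something else is named.

We take the shifts before the barriers themselves, and we begin with the basis set. In the calculation, going from B3LYP-D3(BJ)/def2-SVP to B3LYP-D3(BJ)/def2-TZVP//B3LYP-D3(BJ)/def2-SVP, in electronic energy in the gas phase, raises the barrier, counted from the reactant at its lowest located minimum, by 4.5 kcal/mol. Next on the board, going from B3LYP-D3(BJ)/def2-SVP to B3LYP/6-31G(d)//B3LYP-D3(BJ)/def2-SVP, in electronic energy in the gas phase, raises the barrier, counted from the reactant at its lowest located minimum, by 3.1 kcal/mol. Then comes a second functional on the basis set of the geometry, and here going from B3LYP-D3(BJ)/def2-SVP to PBE0-D3(BJ)/def2-SVP//B3LYP-D3(BJ)/def2-SVP, in electronic energy in the gas phase, raises the barrier, counted from the reactant at its lowest located minimum, by 3.6 kcal/mol. For the remaining level, with its own functional and its own basis set, going from B3LYP-D3(BJ)/def2-SVP to M06-2X/6-311+G(d,p)//B3LYP-D3(BJ)/def2-SVP, in electronic energy in the gas phase, raises the barrier, counted from the reactant at its lowest located minimum, by 14.8 kcal/mol.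

Now the barriers themselves, line by line. At the level of the geometry, the saddle point carries a 13.8 kcal/mol barrier above the reactant at its lowest located minimum, in electronic energy at B3LYP-D3(BJ)/def2-SVP in the gas phase. For the basis set step we write down an 18.3 kcal/mol barrier above the reactant at its lowest located minimum, in electronic energy at B3LYP-D3(BJ)/def2-TZVP//B3LYP-D3(BJ)/def2-SVP in the gas phase. The next line on the board is a 16.9 kcal/mol barrier above the reactant at its lowest located minimum, in electronic energy at B3LYP/6-31G(d)//B3LYP-D3(BJ)/def2-SVP in the gas phase. After that comes a 17.4 kcal/mol barrier above the reactant at its lowest located minimum, in electronic energy at PBE0-D3(BJ)/def2-SVP//B3LYP-D3(BJ)/def2-SVP in the gas phase. The remaining line holds a 28.6 kcal/mol barrier above the reactant at its lowest located minimum, in electronic energy at M06-2X/6-311+G(d,p)//B3LYP-D3(BJ)/def2-SVP in the gas phase.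

That leaves the other end of the path, and we keep the order of the lines. The geometry's own level has a reaction energy of -15.2 kcal/mol between the reactant and the product, each at its lowest located minimum, in electronic energy at B3LYP-D3(BJ)/def2-SVP in the gas phase. The basis set line holds a reaction energy of -10.6 kcal/mol between the reactant and the product, each at its lowest located minimum, in electronic energy at B3LYP-D3(BJ)/def2-TZVP//B3LYP-D3(BJ)/def2-SVP in the gas phase. Then comes a reaction energy of -17.2 kcal/mol between the reactant and the product, each at its lowest located minimum, in electronic energy at B3LYP/6-31G(d)//B3LYP-D3(BJ)/def2-SVP in the gas phase. Next stands a reaction energy of -15.0 kcal/mol between the reactant and the product, each at its lowest located minimum, in electronic energy at PBE0-D3(BJ)/def2-SVP//B3LYP-D3(BJ)/def2-SVP in the gas phase. The column closes with a reaction energy of -10.5 kcal/mol between the reactant and the product, each at its lowest located minimum, in electronic energy at M06-2X/6-311+G(d,p)//B3LYP-D3(BJ)/def2-SVP in the gas phase.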